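Question: for the rearrangement `c1cncc(/[CH:7]=[CH:5]/[CH2:3][O:1][CH:6]=[CH2:4])c1>>c1cncc([C@H:7]([CH2:4][CH:6]=[O:1])[CH:5]=[CH2:3])c1` through a boat-shaped saddle point, how high is the barrier, how long are the two changing bonds at the saddle point, and where on the path does the saddle point lie?

The forecaster thought of a sigmatropic shift of an allyl vinyl ether on seeing the structures. In the reactant `c1cncc(/[CH:7]=[CH:5]/[CH2:3][O:1][CH:6]=[CH2:4])c1` the oxygen O1 links the allylic methylene C3 to the vinyl carbon C6. The pyridine ring sits on C7, the other end of the allyl unit. On the way to `c1cncc([C@H:7]([CH2:4][CH:6]=[O:1])[CH:5]=[CH2:3])c1` the bond C4-C7 forms and O1-C3 breaks. In the drawn structures C6-O1 rises to a double bond and C3-C5 rises to a double bond. C4-C6 drops to a single bond, and so does C5-C7.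

For the barrier, the forecaster reasoned from what a parent aliphatic case would need through a chair. It thought that the aryl group on C7 should ease the passage mildly, and it reasoned that the boat shape would add a penalty on top. The forecaster expected the boat to suffer from eclipsing of the forming and breaking bonds, and it expected a closer approach of the inner atoms of the two fragments than in a chair. For the geometry, the forecaster pictured a saddle point in which the carbon-oxygen bond would be stretched past its normal length while the new carbon-carbon bond would still be long. It reasoned that the aryl group on C7 should encourage cleavage of the ether bond before carbon-carbon formation, and it thought that the boat would be somewhat more open than a chair. For the position, the forecaster argued that the reaction should run strongly toward the aldehyde, so the saddle point was expected to be early.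

Now the calculation, beginning with the geometry. The reacting atoms form a ring of six atoms in a boat, and the optimised saddle point carries a single imaginary frequency of 370i cm-1. The new carbon-carbon contact appears as C4-C7 measuring 2.46 Å at the transition state. On that distance, the forecast of 2.25 Å for C4-C7 came out 0.21 Å too short. The ether bond starts as O1-C3 measuring 1.42 Å at the reactant end of the path, and the saddle point has O1-C3 measuring 2.05 Å at the transition state. The forecast of 1.92 Å for O1-C3 came out 0.13 Å too short, which counts as a hit.

How far have the two bonds come? A word on terms: by bond order is meant the Wiberg bond order in the IAO basis, by charge the IAO charge, at B3LYP-D3(BJ)/def2-SVP. In these terms C4-C7 stands at 28% of its change in bond order at the transition state, while O1-C3 stands at 65% of its change in bond order. Over both bonds, the two forming and breaking bonds have made 46% of their change in bond order on average. Concerning the place of the saddle point on the path, the blind forecast that the transition state would be early does not hold: the saddle point is central.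

The energies remain. As a convention, what follows is free energy (harmonic, 1 atm) at ωB97M-V/def2-TZVP on geometries from B3LYP-D3(BJ)/def2-SVP in the gas phase wherever nothing else is named, with each barrier counted from the minimum at the reactant end of the path. The step ends with a reaction energy in free energy (harmonic, 1 atm) between the minima at the two ends of the path at ωB97M-V/def2-TZVP//B3LYP-D3(BJ)/def2-SVP in the gas phase that comes to -13.2 kcal/mol. The geometry method itself yields a barrier of 29.7 kcal/mol in free energy (harmonic, 1 atm) above the minimum at the reactant end of the path at B3LYP-D3(BJ)/def2-SVP in the gas phase. The climb from the reactant minimum comes out as a barrier of 36.3 kcal/mol in free energy (harmonic, 1 atm) above the minimum at the reactant end of the path at ωB97M-V/def2-TZVP//B3LYP-D3(BJ)/def2-SVP in the gas phase. As to its height, the blind forecast of 31.0 kcal/mol for the barrier in free energy (harmonic, 1 atm) above the minimum at the reactant end of the path at ωB97M-V/def2-TZVP//B3LYP-D3(BJ)/def2-SVP in the gas phase came out 5.3 kcal/mol too low.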